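`COc1cc2oc(cc(c2[c:7]([O-:6])c1C[C@H](c1ccco1)C)=O)C.[Br:9][CH2:2]C=C`

Two bonds are at issue, O6-C2 and C2-Br9, in `COc1cc2oc(cc(c2[c:7]([O-:6])c1C[C@H](c1ccco1)C)=O)C.[Br:9][CH2:2]C=C>>O(C)c1cc2c([c:7](c1C[C@H](c1occc1)C)[O:6][CH2:2]C=C)c(=O)cc(C)o2.[Br-:9]`. O6-C2 forms between the anionic oxygen of the substrate and the methylene carbon of the allyl bromide, and C2-Br9 breaks, giving bromide. What happens here is a displacement of halide from an alkyl halide by an aryloxide.

What stands around the reacting atoms? O6 sits on the ring carbon C7. One ring neighbour of C7 bears the side chain with the furan ring, and the other is a ring-fusion carbon next to the ring carbonyl. C2 carries two hydrogens, the vinyl group and the bromine.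

How long are the two reacting bonds at the transition state? The optimised structure has 1.97 Å for O6-C2 and 2.58 Å for C2-Br9 in the transition state. Beside these stand C2-Br9 measuring 1.98 Å at the path's start and O6-C2 measuring 1.46 Å at the product end of the path.

For the bonding and the charge, GFN2-xTB gave the Wiberg bond orders and the charges. What bond orders do the two reacting bonds have at the transition state? The calculation assigns O6-C2 with a bond order of 0.35 at the saddle and C2-Br9 with a bond order of 0.38. C7-O6 is drawn as a single bond on both sides of the reaction. What does the computed bond order say of it? The same structure has C7-O6 with a bond order of 1.34.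

Which partner gives electrons to the other? In the calculation, the substrate has given up charge at the saddle point, and the allyl bromide has taken up charge at the transition state.

How high is the step? Both geometries and energies were obtained with a neural network potential, OrbMol v2. One convention applies to the energy: the scale is gas-phase free energy (1 atm, 298 K, low modes treated after Grimme), from the complex of both partners, if nothing else is said. For this step the calculation arrives at a barrier of 15.8 kcal/mol. The path was traced from one initial conformer. The potential imitates ωB97M-V in def2-TZVPD.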